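How does this five-membered ring let go of its sulfur dioxide, and how high is the climb on the way?

Let us take this slowly and begin with what the drawing shows. The reactant is `O=[S:6]1(=O)[CH2:5][CH:8]=[CH:9][C@@H:1]1c1ccc(C(F)(F)F)cc1`. Counting round the ring gives five atoms: S6, C5, C8, C9 and C1. S6 carries two oxygens and is bonded to two carbons, C5 and C1. These two carbons are the ones that must let go of sulfur, and they are not alike. C5 is a plain methylene end with two hydrogens. C1 carries one hydrogen and an aryl ring, and that aryl ring bears a trifluoromethyl group at the position opposite C1. Each of these two carbons is bonded to one carbon of the ring's double bond: C5 to C8, and C1 to C9.

The step drawn here, read from left to right, is a cheletropic loss of sulfur dioxide from a 3-sulfolene to a diene.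

Now compare the two sides of the arrow. C5-S6 breaks and C1-S6 breaks. The sulfur leaves with its two oxygens as `O=S=O`. C5-C8 rises to a double bond, C9-C1 rises to a double bond, and C8-C9 drops to a single bond. What remains of the ring is the diene `C=C/C=C\c1ccc(C(F)(F)F)cc1`.

Before any numbers, here is what a forecaster expected from the structures alone. The forecaster reasoned that both bonds to sulfur would break in one thermally allowed event. It expected a single transition state with no intermediate. The forecaster reasoned that the electronic energy change would be near neutral or mildly uphill. That should make the transition state central, roughly midway along the path.

The substituents gave the forecaster its view of the sequence. The forecaster argued that the aryl ring at C1 would stabilise the cleavage of C1-S6 by taking up a developing partial radical or charge. It expected C1-S6 to lengthen well ahead of C5-S6. The trifluoromethyl group should temper that help slightly and should leave the sequence unchanged.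

The forecaster expected the barrier to start from what the unsubstituted ring would demand. The aryl ring at C1 should shave some height off that, and the inward turn of the aryl group during the opening should cost some of it back.

Now we turn to the calculation. Unless something else is named, an energy here is an electronic energy at B3LYP-D3(BJ)/def2-SVP in the gas phase, and a barrier is counted from the minimum at the reactant end of the path. The charges are IAO charges and the bond orders are of Wiberg's kind, in the IAO basis.

Where along the path does the transition state lie? The transition state lies at 50% of the stretch of the path in which the bonds change. The blind forecast that the transition state would be central holds: judged by how far the bond changes have come, the transition state is central. And how many stages does the path have? The forecast that the path would run in one stage holds: the path has a single stage.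

At this saddle point, look at the pair of bonds that hold S6 to the old ring. At 50% of the stretch of the path in which the bonds change the electronic energy at B3LYP-D3(BJ)/def2-SVP in the gas phase is 18.7 kcal/mol above the minimum at the reactant end of the path, with C5-S6 at 2.24 Å (bond order 0.39), C1-S6 at 2.48 Å (0.25).

How high is that point when we count it as a barrier? The calculation arrives at a barrier in electronic energy above the minimum at the reactant end of the path at B3LYP-D3(BJ)/def2-SVP in the gas phase that comes to 18.7 kcal/mol. Beside it stands a barrier in electronic energy above the minimum at the reactant end of the path at ωB97M-V/def2-TZVP//B3LYP-D3(BJ)/def2-SVP in the gas phase that comes to 34.0 kcal/mol. For the height, the blind forecast of 31.0 kcal/mol for the barrier in electronic energy above the minimum at the reactant end of the path at B3LYP-D3(BJ)/def2-SVP in the gas phase lies 12.3 kcal/mol over the calculated value.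

Do the two bonds to sulfur change together, or one after the other? Take each bond on its own. C5-S6 is half changed at 50% of the stretch of the path in which the bonds change, and C1-S6 is half changed at 40% of that stretch. The blind forecast that C1-S6 would change before C5-S6 along the path has the numbers leaning in its favour: they put C1-S6 ahead, though not by enough on every measure for a firm call.

Now move past the saddle point to the other side of the path. Look again at the same pair of bonds, at their distances and at the bond order that remains in each. At 99% of the stretch of the path in which the bonds change the electronic energy at B3LYP-D3(BJ)/def2-SVP in the gas phase is 7.8 kcal/mol above the minimum at the reactant end of the path, with C5-S6 at 2.82 Å (bond order 0.06), C1-S6 at 2.91 Å (0.04).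

The point at 99% of that stretch is not the path's end: its energy stands 4.5 kcal/mol above the minimum at the product end of the path. The calculation gives a reaction energy of 3.3 kcal/mol in electronic energy between the minima at the two ends of the path at B3LYP-D3(BJ)/def2-SVP in the gas phase. For steps of this kind the more reliable ωB97M-V/def2-TZVP puts the reaction energy about 13 kcal/mol higher than B3LYP-D3(BJ)/def2-SVP does, which would make it about +16 kcal/mol for this step.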